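What happens in this step, and what is its barrier in two kinds of calculation?

Look at which groups sit where in the drawing: `N#C[C:7]1=[C:2](C#N)[C@@H:4]2[CH2:10][CH2:1][C@H:9]1[CH:5]=[C:11]2OC(F)(F)F>>N#C[c:7]1[c:2](C#N)[cH:4][c:11](OC(F)(F)F)[cH:5][cH:9]1.[CH2:10]=[CH2:1]`. Cyano groups sit on C2 and C7, the two carbons of one double bond, and a trifluoromethoxy group sits on C11, one end of the other double bond.

The step drawn here, read from left to right, is a retro-Diels-Alder loss of an alkene from a bicyclooctadiene to an arene.

The reactant has two bridgehead carbons, C4 and C9, each bearing one hydrogen. Three bridges of two carbons run between them. One is C2-C7, the double bond that carries both cyano groups, with C2 attached to C4 and C7 attached to C9. The second is C5-C11, the double bond with the trifluoromethoxy group on C11 and one hydrogen on C5, with C11 attached to C4 and C5 attached to C9. The third is the saturated bridge C1-C10, two methylene carbons, with C10 attached to C4 and C1 attached to C9. Any two of these bridges, with the two bridgehead carbons, make up a six-membered ring.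

Two bonds break in this step: C4-C10 and C9-C1. They are the two links of the saturated bridge to the bridgehead carbons, one at each end. C1-C10 rises to a double bond, and the bridge departs as ethylene, `C=C`. The arene `N#C[c:7]1[cH:9][cH:5][c:11](OC(F)(F)F)[cH:4][c:2]1C#N` has a new benzene ring made of C2, C4, C11, C5, C9 and C7, in which C4, C5 and C9 each bear one hydrogen, C2 and C7 each bear a cyano group, and C11 bears the trifluoromethoxy group.

Gas phase, electronic energies, barriers from the reactant at its lowest located minimum; the geometries come from B3LYP-D3(BJ)/def2-SVP.

This step's barrier is 34.3 kcal/mol at M06-2X/def2-TZVP and 37.2 kcal/mol at ωB97M-V/def2-TZVP: it moves by +2.9 kcal/mol.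

Among the 112 steps of its class computed alike the median move is +3.2 kcal/mol; between +2.9 kcal/mol and +3.5 kcal/mol lie eight of ten: this step lies at the lower edge of that span.

A next step of this class computed alike: its barrier at M06-2X/def2-TZVP plus the class's median, give or take 0.3 kcal/mol, is what to expect at ωB97M-V/def2-TZVP: it held in eight of ten or more of these steps.

For this step the sum is 37.5 kcal/mol and the barrier at ωB97M-V/def2-TZVP 37.2 kcal/mol: 0.3 kcal/mol apart, within the allowance; with nothing added the two barriers lie 2.9 kcal/mol apart; this step is one of the 112 steps counted.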